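`COC(=O)C[N+:5](=[CH2:7])[CH-:10][C:6](C)=[C:2](C)[CH3:4]>>COC(=O)C[N:5]([CH3:7])/[CH:10]=[C:6](/C)[C:2](C)=[CH2:4]`

`C[C:6]([CH-:10][N+:5](c1ccncc1)=[CH2:7])=[C:2](C)[CH3:4]>>C/[C:6](=[CH:10]/[N:5](c1ccncc1)[CH3:7])[C:2](C)=[CH2:4]`

Each of the two reactions drawn here, read from left to right, is a [1,6] shift of hydrogen from a methyl group, cis to the dipole on the far carbon of the vinyl group, to the methylene end of a vinyl azomethine ylide, giving an N-methyl-1-aminodiene.

One thing differs between the two drawings: the group on N5, a (methoxycarbonyl)methyl group in the (methoxycarbonyl)methyl member and a 4-pyridyl group, bonded through a ring carbon, in the 4-pyridyl member. The rest of the two reactants is identical. N5 carries the formal positive charge, with a double bond to the methylene carbon C7 and a single bond to C10, which carries the formal negative charge. From C10 the chain runs to C6, which bears a methyl group and is doubly bonded to C2. C2 bears two methyl groups, and one of them is C4, the carbon holding H4. The drawn change is the same in both members: H4-C7 forms and H4-C4 breaks. C4-C2 rises to a double bond, C6-C10 rises to a double bond, C2-C6 drops to a single bond and N5-C7 drops to a single bond. Mind where the changed group stands: on N5, next to C7, the carbon that takes up H4. In each product C7 is a methyl group on uncharged N5, and a diene runs from C10 through C6 and C2 to C4.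

One set of geometries, from the gas phase, serves both media; gaps of 1.0 kcal/mol or less are left uncalled; the kind of energy and the level stay the same throughout: electronic energy, at B3LYP-D3(BJ)/def2-SVP; the zero of both barriers is the reactant at its lowest located minimum. The barriers in the gas phase are 3.1 kcal/mol for the (methoxycarbonyl)methyl member and 1.8 kcal/mol for the 4-pyridyl member, a gap of 1.3 kcal/mol with the 4-pyridyl member as the lower. The (methoxycarbonyl)methyl member comes to a barrier of 3.9 kcal/mol in a conductor-like polarizable continuum model of acetonitrile, the 4-pyridyl member to one of 1.7 kcal/mol; the 4-pyridyl member's is the lower by 2.2 kcal/mol. From the gas phase to the conductor-like model of acetonitrile the (methoxycarbonyl)methyl member's barrier moves by +0.8 kcal/mol and the 4-pyridyl member's by -0.1 kcal/mol: the gap (the 4-pyridyl member's barrier less the (methoxycarbonyl)methyl member's) goes from -1.3 kcal/mol to -2.2 kcal/mol and so moves by 0.9 kcal/mol. Taking the counted pairs of the class together, 41 pairs of 49 reactions, a barrier's move has a median size of 0.4 kcal/mol, a gap's move one of 0.3 kcal/mol, and eight of ten gaps move by no more than 0.5 kcal/mol; counted over the 23 pairs whose gap is called in the gas phase: the same order in the conductor-like model of acetonitrile in 22, the other order in none, too close to call in 1; this pair is one of those counted. For a further pair of this class, the gap in the gas phase carries over to the conductor-like model of acetonitrile as it is, within 0.5 kcal/mol in eight cases of ten; a barrier by itself moves by 0.4 kcal/mol in the median, more than a gap (0.3 kcal/mol) but less than twice as far; these numbers are on the change of medium alone, not on how true the continuum model is. The gap of this pair moves by 0.9 kcal/mol, which lies beyond the 0.5 kcal/mol that covers eight cases of ten; the 4-pyridyl member has the lower barrier in the gas phase and in the conductor-like model of acetonitrile alike: the order holds.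

How often such an estimate holds was counted on some computed cases of the class; for further cases it may hold less often.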